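In `C[C:2](C)=[O+:9][O-:4].Fc1cc(F)cc(CC[SH:8])c1>>C[C:2](C)([O:9][OH:4])[S:8]CCc1cc(F)cc(F)c1` the list of jobs is short: make C2-S8 and O4-H8, and break S8-H8. The step drawn here, read from left to right, is an addition of the S-H bond of a single thiol molecule across a carbonyl oxide, computed in the gas phase.

The carbonyl oxide on the left is `C[C:2](C)=[O+:9][O-:4]`, the oxide of acetone, a chain of three heavy atoms running from C2 through O9 to O4. C2 is the former carbonyl carbon and bears two methyl groups, and a double bond joins it to O9. O9 carries the formal positive charge, and the end oxygen, O4, carries the formal negative one. The thiol partner is `Fc1cc(F)cc(CC[SH:8])c1`. Its sulfur, S8, stands at the end of a two-carbon chain on a benzene ring, and the ring has two fluorine atoms, each meta to that chain. H8 is the one hydrogen on S8.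

The right side is a single molecule, `C[C:2](C)([O:9][OH:4])[S:8]CCc1cc(F)cc(F)c1`, a hydroperoxy sulfide. C2-O9 drops to a single bond, which leaves C2 a saturated carbon with four single bonds. O9 and O4 have lost their formal charges, and the oxygen pair now ends in a hydroperoxy group carrying H8. S8 has become a neutral sulfide sulfur, bridging C2 and the methylene group of the chain.

The two reaction energies told here are taken between the separate, relaxed molecules of the two sides, as the product side's energy less the reactant side's; the geometries, the harmonic frequencies and the energies all come from one level, B3LYP-D3(BJ)/def2-SVP in the gas phase; in this class two molecules become one; each species counts as an ideal gas at 1 atm, 298.15 K; what is called the entropy term is minus the temperature times the change of entropy: plus where entropy is lost, minus where it is gained. This step has an electronic reaction energy of -42.7 kcal/mol; in free energy it stands at -24.9 kcal/mol: a correction of +17.8 kcal/mol. Two molecules end as one, so free motion has turned into vibration: the entropy term alone comes to +14.0 kcal/mol; beside the entropy term stands +3.8 kcal/mol of zero-point energy and thermal enthalpy. Taking every class together, over 30,148 computed steps in which two molecules become one, none larger than 28 non-hydrogen atoms, the correction has a median of +18.1 kcal/mol, and four in five lie between +16.0 kcal/mol and +19.8 kcal/mol; so the rule by the count of molecules reads, for a step of no known class: its electronic reaction energy plus 18.1 kcal/mol, with 2.1 kcal/mol as the margin. The margin is too narrow for some kinds of joining, though, whose correction is only about 15 kcal/mol. In this class by itself 92 steps are counted: a median correction of +17.8 kcal/mol, with four in five from +17.0 kcal/mol to +19.1 kcal/mol; this step lies inside that range. The reaction energy in free energy of a further step of this class is estimated as its electronic reaction energy plus 17.8 kcal/mol, the margin being 1.3 kcal/mol, and at least four in five of the counted corrections lie that near the median; neither margin says how accurate a reaction energy is at this level: each measures the spread of the correction. On this step the rule by the count of molecules gives -24.6 kcal/mol against -24.9 kcal/mol computed: 0.3 kcal/mol apart, inside the count's margin of 2.1 kcal/mol. With the class's median, -42.7 kcal/mol plus 17.8 kcal/mol, the estimate for this step, -24.9 kcal/mol, meets the computed value to the tenth; of the two the class's rule lands nearer.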